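`CC(C)(C)c1cn[nH:5][c:8](=[O:6])c1.[OH2:9]`

Let me read the drawing. The first molecule is a ring of six atoms, two of them nitrogens side by side. N5 is one of those nitrogens and carries H5. C8 stands next to N5 and carries O6 as a doubly bonded oxygen. So the hydrogen and the oxygen sit on neighbouring ring atoms, with N5 and C8 between them. A tert-butyl group stands on a ring carbon that touches neither N5 nor C8. The second molecule is water, with O9 as its oxygen and H9 as one of its hydrogens. I write the step down: `CC(C)(C)c1cn[nH:5][c:8](=[O:6])c1.[OH2:9]>>CC(C)(C)c1cn[n:5][c:8]([OH:6])c1.[OH2:9]`

The step drawn here, read from left to right, is a tautomerisation by a 1,3-proton shift over one relay molecule.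

Now I count the bonds. H5-N5 breaks. O9-H9 breaks. H5-O9 forms. O6-H9 forms. That is two bonds lost and two new ones. C8-O6 drops to a single bond. So water takes H5 from N5 and hands H9 to O6.

I want energies and bond orders next. What follows is electronic energy at B3LYP-D3(BJ)/ma-def2-SVP (with p functions on hydrogen) in a conductor-like polarizable continuum model of water wherever nothing else is named, with each barrier counted from the complex of the two partners; the geometries were optimised in that medium too. The bond orders are of Wiberg's kind, in the IAO basis and the charges are IAO charges.

I keep my eye on H5 and H9. The point at 24% of the stretch of the path in which the bonds change has an electronic energy at B3LYP-D3(BJ)/ma-def2-SVP (with p functions on hydrogen) in a conductor-like polarizable continuum model of water of 4.5 kcal/mol above the complex of the two partners, with 1.64 Å for H5-O9 (bond order 0.13), 1.56 Å for O6-H9 (0.17), 1.04 Å for H5-N5 (0.75), 1.00 Å for O9-H9 (0.70).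

Where does the transition state lie? The transition state is reached at 55% of the stretch of the path in which the bonds change. The climb to it comes out as a barrier above the complex of the two partners, in electronic energy at B3LYP-D3(BJ)/ma-def2-SVP (with p functions on hydrogen) in a conductor-like polarizable continuum model of water that comes to 17.8 kcal/mol. Beside it stands a barrier above the complex of the two partners, in electronic energy at ωB97M-V/def2-TZVP//B3LYP-D3(BJ)/ma-def2-SVP (with p functions on hydrogen) in a conductor-like polarizable continuum model of water that comes to 18.8 kcal/mol.

Now the bonds at that transition state. Which stands further along, O9-H9 or H5-O9? O9-H9 is further along than H5-O9 at the transition state. And H5-N5 against O9-H9? At the transition state, H5-N5 is less advanced than O9-H9. And O6-H9 against H5-O9? At the transition state, O6-H9 is further along than H5-O9. How far have the four bonds come there? At the transition state the four forming and breaking bonds stand, on average, at 56% of their change in bond order; under 40% counts as early and over 60% as late, so it is central; the per cent of the stretch measures something else, the place on the way.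

Now the course of the change. Along the path the bonds change in one stage. Do O6-H9 and O9-H9 change one after the other or as a pair? Along the path O6-H9 and O9-H9 change together. Where along the stretch does each of those two bonds reach its midpoint? O6-H9 is half changed at 48% of the stretch of the path in which the bonds change, and O9-H9 is half changed at 49% of that stretch. Now H5, and where its two bonds reach theirs. H5-O9 is half changed at 56% of that stretch, and H5-N5 is half changed at 56% of that stretch.

I go back to H5 and H9 once more. The point at 100% of the stretch of the path in which the bonds change has an electronic energy at B3LYP-D3(BJ)/ma-def2-SVP (with p functions on hydrogen) in a conductor-like polarizable continuum model of water of 8.8 kcal/mol above the complex of the two partners, with 1.00 Å for H5-O9 (bond order 0.71), 1.00 Å for O6-H9 (0.71), 1.70 Å for H5-N5 (0.17), 1.68 Å for O9-H9 (0.15). The step as drawn carries an 8.0 kcal/mol reaction energy between the minima at the two ends of the path, in electronic energy at B3LYP-D3(BJ)/ma-def2-SVP (with p functions on hydrogen) in a conductor-like polarizable continuum model of water.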